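The bonds to be made in `CC[N:7]=[N+:8]=[N-:1].C=CC(=O)[CH:3]=[CH2:9]>>C=CC(=O)[C@H:3]1[N:7](CC)[N:8]=[N:1][CH2:9]1` are N7-C3 and N1-C9. No bond has to be broken outright. C3-C9 drops to a single bond, and N7-N8 drops to a single bond. The step drawn here, read from left to right, is a 1,3-dipolar cycloaddition of an azide to an alkene.

The azide carries its ethyl group on N7. C3 is the alkene carbon attached to the carbonyl group, and C9 is the methylene end of that alkene. The other vinyl arm of the ketone stays untouched, so the product has a ring of five atoms: C3, N7, N8, N1 and C9.

The saddle point and the minima on both sides were optimised at B3LYP-D3(BJ)/def2-SVP. At that saddle point the reacting atoms form a ring of five atoms, and the carbonyl group on C3 is s-trans. Every other level here is a single point on those structures. How high is the barrier on the way to that ring, and how far does the number differ from level to level?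

What follows is electronic energy at B3LYP-D3(BJ)/def2-SVP in the gas phase, with each barrier counted from the separated molecules, wherever nothing else is named. The optimisation level itself gives a barrier of 9.9 kcal/mol in electronic energy above the separated molecules at B3LYP-D3(BJ)/def2-SVP in the gas phase. Of the single points, the first comes out with a barrier of 17.2 kcal/mol in electronic energy above the separated molecules at B3LYP/6-31G(d)//B3LYP-D3(BJ)/def2-SVP in the gas phase. The next two levels share one method and differ in basis set. One of them yields a barrier of 13.3 kcal/mol in electronic energy above the separated molecules at M06-2X/6-31G(d)//B3LYP-D3(BJ)/def2-SVP in the gas phase. The other yields a barrier of 15.0 kcal/mol in electronic energy above the separated molecules at M06-2X/6-311+G(d,p)//B3LYP-D3(BJ)/def2-SVP in the gas phase. In the calculation, the remaining level has a barrier of 12.4 kcal/mol in electronic energy above the separated molecules at PBE0-D3(BJ)/def2-TZVP//B3LYP-D3(BJ)/def2-SVP in the gas phase.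

And what about the energy between the two sides? Taking the levels in the same order, the calculation gives a reaction energy that comes to -27.6 kcal/mol in electronic energy between the separate, relaxed molecules of the two sides at B3LYP-D3(BJ)/def2-SVP in the gas phase. Then comes a reaction energy that comes to -22.0 kcal/mol in electronic energy between the separate, relaxed molecules of the two sides at B3LYP/6-31G(d)//B3LYP-D3(BJ)/def2-SVP in the gas phase. The pair that shares one method shows a reaction energy that comes to -35.2 kcal/mol in electronic energy between the separate, relaxed molecules of the two sides at M06-2X/6-31G(d)//B3LYP-D3(BJ)/def2-SVP in the gas phase. Its other member shows a reaction energy that comes to -32.0 kcal/mol in electronic energy between the separate, relaxed molecules of the two sides at M06-2X/6-311+G(d,p)//B3LYP-D3(BJ)/def2-SVP in the gas phase. The remaining level closes the series with a reaction energy that comes to -31.2 kcal/mol in electronic energy between the separate, relaxed molecules of the two sides at PBE0-D3(BJ)/def2-TZVP//B3LYP-D3(BJ)/def2-SVP in the gas phase.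

Now the shifts in the barrier against the geometry's own level, in that same order. To begin with, from B3LYP-D3(BJ)/def2-SVP to B3LYP/6-31G(d)//B3LYP-D3(BJ)/def2-SVP the barrier, counted from the separated molecules, rises by 7.3 kcal/mol; both barriers are in electronic energy in the gas phase. Next, from B3LYP-D3(BJ)/def2-SVP to M06-2X/6-31G(d)//B3LYP-D3(BJ)/def2-SVP the barrier, counted from the separated molecules, rises by 3.4 kcal/mol; both barriers are in electronic energy in the gas phase. Then, from B3LYP-D3(BJ)/def2-SVP to M06-2X/6-311+G(d,p)//B3LYP-D3(BJ)/def2-SVP the barrier, counted from the separated molecules, rises by 5.1 kcal/mol; both barriers are in electronic energy in the gas phase. Finally, from B3LYP-D3(BJ)/def2-SVP to PBE0-D3(BJ)/def2-TZVP//B3LYP-D3(BJ)/def2-SVP the barrier, counted from the separated molecules, rises by 2.5 kcal/mol; both barriers are in electronic energy in the gas phase.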